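`CO[C:4](=[CH2:5])[O:7][CH2:9]/[CH:2]=[CH:1]/C1CCC1`

Student: How far does the barrier of this rearrangement differ between the levels of theory applied to it?

Tutor: Let us start with the bonds. C5-C1 forms and O7-C9 breaks. Those are the only two bonds made or lost outright, and everything else is a reshuffling of double bonds around them. Look at the starting material, `CO[C:4](=[CH2:5])[O:7][CH2:9]/[CH:2]=[CH:1]/C1CCC1`. C4 carries a methoxy group, a double bond to the methylene carbon C5, and the oxygen O7. O7 is linked through the methylene carbon C9 to the double bond between C2 and C1, and C1 bears a cyclobutyl ring. Now follow the chain C5, C4, O7, C9, C2, C1. Its two ends are the atoms that join. In the product, `CO[C:4]([CH2:5][C@@H:1](C1CCC1)[CH:2]=[CH2:9])=[O:7]`, C4-O7 rises to a double bond, which gives the carbonyl of a methyl ester, and C9-C2 rises to a double bond, a new vinyl group. C5-C4 drops to a single bond and C2-C1 drops to a single bond. C1 becomes a stereocentre holding the cyclobutyl ring, the vinyl group and the new link to C5.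

At the saddle point the reacting atoms form a ring of six atoms, and its shape is a boat. That saddle point, and the minima on either side of it, were optimised at B3LYP-D3(BJ)/def2-SVP in the gas phase. Each further level is a single point on those structures.

So what is open? What does a change of basis set do to the barrier? What does a change of functional do? And how high does the barrier stand in each case?

A convention is needed before any energy appears: what follows is electronic energy at B3LYP-D3(BJ)/def2-SVP in the gas phase wherever nothing else is named, with each barrier counted from the reactant at its lowest located minimum.

Take the other basis set to begin with: set against B3LYP-D3(BJ)/def2-SVP, B3LYP-D3(BJ)/6-31G(d)//B3LYP-D3(BJ)/def2-SVP lowers the barrier, counted from the reactant at its lowest located minimum, by 1.3 kcal/mol, both in electronic energy in the gas phase.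

Then comes the other functional: set against B3LYP-D3(BJ)/def2-SVP, PBE0-D3(BJ)/def2-SVP//B3LYP-D3(BJ)/def2-SVP raises the barrier, counted from the reactant at its lowest located minimum, by 3.1 kcal/mol, both in electronic energy in the gas phase.

Now the barriers themselves, in the same order of levels: with the saddle point and the minima on both sides kept as optimised at B3LYP-D3(BJ)/def2-SVP, the barrier in electronic energy above the reactant at its lowest located minimum in the gas phase comes to 20.9 kcal/mol at B3LYP-D3(BJ)/def2-SVP, 19.6 kcal/mol at B3LYP-D3(BJ)/6-31G(d) and 24.1 kcal/mol at PBE0-D3(BJ)/def2-SVP.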